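`N(/[H])=C(\N)NC(=O)c1[c:2]([n:7]([n:6]c1)-[c:1]1[c:3]2ccc([nH]c2cc[cH:5]1)=O)[CH2:4]CCC`, molecule A, is where we begin, and you can walk it from the guanidine end: across the carbonyl group, onto a pyrazole ring that also holds a butyl chain, and around to N7, which is bonded to C1 of a fused quinolinone. Around N7-C1 of molecule A, C3 belongs to a fused ring, C5 bears a hydrogen, C2 bears a methylene carbon and N6 is bare. The step, each time, is a turn about the bond linking two aromatic rings, through the flat form. `c1cc2cc[cH:12][c:15](-[c:16]3[cH:11]ccc[c:14]3[CH2:13]c3c(n(CC(O)=O)c4CCNC(c34)=O)C)[c:9]2cc1`, molecule B, opens at the acetic acid arm on a pyrrole nitrogen; that pyrrole carries a methyl group and shares an edge with a lactam ring, and a methylene bridge leads from it to a benzene ring, where C16 is bonded to C15 of a naphthalene. Of the four atoms beside the axis of molecule B, C9 belongs to a fused ring, C12 bears a hydrogen, C14 bears a methylene carbon and C11 bears a hydrogen. The energies and coordinates were obtained with OrbMol v2 (a neural network potential). `c1c[c:18]2c(cc1)cc[cH:23][c:21]2-[c:22]1[n:19]nn[n:20]1[CH2:24]CCN1CCC(Cc2ccccc2)CC1`, molecule C, opens at a benzyl group on a piperidine ring; from the piperidine nitrogen a propyl chain runs to N20 of a tetrazole ring, and C22 of that tetrazole is bonded to C21 of a naphthalene. Of the four atoms beside the axis of molecule C, N19 is bare, N20 bears a methylene carbon, C23 bears a hydrogen and C18 belongs to a fused ring.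

The question you sent was a single line: how do the barriers rank? To answer it, follow each ring pair through its turn. Take the pyrazole and quinolinone first. Going through the plane brings C2 of molecule A past C5 and N6 past C3. The twist about N7-C1 of molecule A is about 70° in the form it leaves, 4° in the transition structure and about 70° in the form it reaches. On the edge where C2 of molecule A faces C5, the closest contact at the transition state is H4···H5 at 1.83 Å. The benzene and naphthalene pair comes next. Going through the plane brings C14 of molecule B past C12 and C11 past C9. The twist of one ring against the other of molecule B moves from about 60° through 3° at the saddle point to about 75°. At the saddle point, where C14 of molecule B meets C12, H13···H12 is down to 1.80 Å. Now go to the tetrazole and naphthalene pair. In the flat form of molecule C N20 lines up with C23, and N19 with C18. The angle between the two ring planes of molecule C goes from about 65° in the form it leaves to 1° at the saddle point and to about 55° in the form it reaches. On the edge where N20 of molecule C faces C23, the closest contact at the transition state is H24···H23 at 1.88 Å.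

Barriers start from the starting minimum, as gas-phase electronic energy. On that scale the pyrazole path crosses a saddle point 13.1 kcal/mol above the start for molecule A. The benzene ring path demands a climb of 25.2 kcal/mol to the saddle point for molecule B. The tetrazole path takes a climb of 5.6 kcal/mol to the saddle point for molecule C. One starting conformer of each molecule was followed. For the far side of each path, read the end points. The end of molecule A lies at 0.5 kcal/mol against the start, which counts as level. The potential was fitted to ωB97M-V in def2-TZVPD. The end of molecule B lies 4.1 kcal/mol above the start. Each molecule has one located transition state here, and others may exist. End minus start of molecule C is 0.5 kcal/mol, too little to call one the lower. These molecules differ in more than the groups next to the axis. Line up the climbs and your question has its answer. From the lowest barrier to the highest the order is molecule C, molecule A, molecule B.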